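The bonds to be made and broken are read off the atom labels of `[H]/[N:6]=[CH:9]\CC.[H]/N=[CH:5]/[NH2:7]>>CC[CH2:9][NH2:6].N=[C:5]=[NH:7]`. What changes in this step is this: a carbon-hydrogen bond forms, a hydrogen-nitrogen bond forms, a carbon-hydrogen bond breaks, a hydrogen-nitrogen bond breaks, a carbon-nitrogen single bond becomes a double bond and a carbon-nitrogen double bond becomes a single bond; the class of this step holds steps that start from two molecules, taken from a public data set and computed anew, that share one pattern of such changes with it. The class takes in which changing bonds share an atom and leaves out all else in a structure; in size the members go up to 9 non-hydrogen atoms. Two molecules meet in this step. The first is propanimine, whose double bond C9-N6 joins a carbon bearing an ethyl group and a hydrogen to a nitrogen bearing a hydrogen. The second is formamidine: C5 bears the hydrogen H5, a double bond to an unlabelled nitrogen with its own hydrogen, and a single bond to N7, and N7 carries H7 and a further hydrogen. Between C5 and C9 the hydrogen H5 changes place: C5-H5 breaks and C9-H5 forms. Between N7 and N6 the hydrogen H7 changes place: N7-H7 breaks and N6-H7 forms. C9-N6 drops to a single bond and N7-C5 rises to a double bond. At the saddle point the reacting atoms form a ring of six atoms, which runs C9, N6, H7, N7, C5, H5. The new bonds give propylamine, with two hydrogens on C9 and two on N6, and carbodiimide, in which C5 bears no hydrogen and stands between two carbon-nitrogen double bonds, with a hydrogen on N7. Counted from the separated molecules: electronic energies, gas phase, geometries from B3LYP-D3(BJ)/def2-SVP throughout. From B3LYP-D3(BJ)/def2-SVP to ωB97M-V/def2-TZVP this step's barrier goes from 33.2 kcal/mol to 45.0 kcal/mol: by +11.8 kcal/mol. Over 33 steps of the class, computed alike, that change has a median of +10.6 kcal/mol; its middle eight tenths run from +10.0 kcal/mol to +12.0 kcal/mol: this step lies inside that span. What carries over to a next step computed alike is the barrier at B3LYP-D3(BJ)/def2-SVP plus the class's median, with an allowance of 1.4 kcal/mol, as an estimate of the barrier at ωB97M-V/def2-TZVP: of the steps counted, eight of ten or more bear that out. This step itself: 33.2 kcal/mol at B3LYP-D3(BJ)/def2-SVP against 45.0 kcal/mol at ωB97M-V/def2-TZVP, 11.8 kcal/mol apart; with the median added 43.8 kcal/mol, 1.2 kcal/mol apart: within the allowance. This step is itself among the 33 steps counted.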